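The one difference between the two reactions lies on the carbon bonded to sulfur: the two ethyl groups of `CCC(CC)[SH+][SiH2-]` are replaced by the two pentafluorophenyl groups of `Fc1c(F)c(F)c(C([SH+][SiH2-])c2c(F)c(F)c(F)c(F)c2F)c(F)c1F`. Nothing else in the structures differs. The ethyl member, drawn with its labels, is `CCC(CC)[S@@H+:4][SiH2-:6]>>CCC(CC)[S:4][SiH3:6]`, and the pentafluorophenyl member is `Fc1c(F)c(F)c(C(c2c(F)c(F)c(F)c(F)c2F)[S@@H+:4][SiH2-:6])c(F)c1F>>Fc1c(F)c(F)c(C(c2c(F)c(F)c(F)c(F)c2F)[S:4][SiH3:6])c(F)c1F`. In each, S4-H4 breaks and Si6-H4 forms, carrying H4 from sulfur to silicon. The exchanged groups stand on neither reacting atom. Their carbon is a neighbour of S4, an atom that loses a bond, and it lies two bonds from Si6.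

Three matters are open. Does an exchange at this position alter the barrier, and in which direction? What happens at the saddle point to each of the two bonds to H4? Where does the step end?

The barrier comes first. Unless something else is named, an energy here is an electronic energy at ωB97M-V/def2-TZVP on geometries from B3LYP-D3(BJ)/def2-SVP in the gas phase and a barrier is counted from the reactant at its lowest located minimum. For this pair, from the ethyl member to the pentafluorophenyl member the barrier in electronic energy above the reactant at its lowest located minimum at ωB97M-V/def2-TZVP//B3LYP-D3(BJ)/def2-SVP in the gas phase goes down by 1.7 kcal/mol, from 20.0 kcal/mol to 18.3 kcal/mol. The calculation gives the size of this difference; the present discussion assigns it no cause.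

The transition states are best taken one member at a time. Bond orders are Wiberg bond orders in the IAO basis, at B3LYP-D3(BJ)/def2-SVP. S4 is the reacting atom that neighbours the exchanged groups. The question for S4-H4 is how far it has gone at the saddle point, and the question for Si6-H4, whose silicon lies two bonds from that carbon, is how far it has come. In the member with the ethyl groups, at the transition state of the ethyl member, Si6-H4 and S4-H4 are about equally far along. Turning to the member with the fluorinated rings, at the transition state of the pentafluorophenyl member, Si6-H4 and S4-H4 are about equally far along. Along the path, the transition state is central in both members. Set side by side, the two members are about the same in the Si6-H4 distance, the S4-H4 distance, the share of its change in bond order that Si6-H4 has made and the share of its change in bond order that S4-H4 has made, all at the transition state.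

The step ends with H4 on silicon, in `CCC(CC)S[SiH3]` and in `Fc1c(F)c(F)c(C(S[SiH3])c2c(F)c(F)c(F)c(F)c2F)c(F)c1F`. For these end points, the reaction energy in electronic energy between the reactant and the product, each at its lowest located minimum at ωB97M-V/def2-TZVP//B3LYP-D3(BJ)/def2-SVP in the gas phase for the pentafluorophenyl member, -45.3 kcal/mol, is lower than that for the ethyl member, -43.5 kcal/mol.

One further comparison returns to the barrier, this time with the method that produced the geometries. The barrier in electronic energy above the reactant at its lowest located minimum at B3LYP-D3(BJ)/def2-SVP in the gas phase for the pentafluorophenyl member, 15.2 kcal/mol, is lower than that for the ethyl member, 16.3 kcal/mol.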